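`C/[CH:2]=[CH:4]/[CH:8]=[CH2:7].COC(=O)[CH:9]=[CH2:5]>>COC(=O)[C@@H:9]1[C@@H:2](C)[CH:4]=[CH:8][CH2:7][CH2:5]1`

`C/[CH:2]=[CH:4]/[CH:8]=[CH2:7].O=[N+]([O-])[CH:9]=[CH2:5]>>C[C@@H:2]1[CH:4]=[CH:8][CH2:7][CH2:5][C@H:9]1[N+](=O)[O-]`

The pair shown is made of two reactions of a single class: from left to right as drawn, a Diels-Alder reaction each time.

The methoxycarbonyl member and the nitro member start from the same diene, a chain of C2, C4, C8 and C7 with a methyl group on C2 and double bonds between C2 and C4 and between C7 and C8. Its partner on the left-hand side is in each case an alkene with the carbons C9 and C5: C5 is a methylene end and C9 carries one group. That group is the one change between the reactions: a methoxycarbonyl group in the methoxycarbonyl member, bonded to C9 through its carbonyl carbon, and a nitro group in the nitro member, bonded to C9 through nitrogen. The right-hand side of each reaction is one molecule, a six-membered ring of C9, C2, C4, C8, C7 and C5. Two bonds are new there: C7-C5 forms and C2-C9 forms. C4-C8 rises to a double bond. Each of C7-C8, C4-C2 and C5-C9 drops to a single bond. The changed group sits directly on C9 on both sides: on the left-hand side on a carbon of the alkene double bond, on the right-hand side on a ring carbon bonded to C2, which holds the methyl group.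

One definition serves both members: right-hand side less left-hand side, taken between the separate, relaxed molecules of the two sides; lower means more negative or less positive, and a lower member is named only where the two differ by more than 1.0 kcal/mol; what is compared throughout is the electronic reaction energy in the gas phase; the structures of reactants and products were optimised once, at B3LYP-D3(BJ)/def2-SVP, and both levels use them. At B3LYP-D3(BJ)/def2-SVP the reaction energy of the methoxycarbonyl member is -44.0 kcal/mol and that of the nitro member -49.0 kcal/mol: the nitro member is lower in reaction energy by 5.0 kcal/mol. The reaction energies at B3LYP-D3(BJ)/def2-TZVP are -36.5 kcal/mol (the methoxycarbonyl member) and -41.3 kcal/mol (the nitro member); the difference comes to 4.8 kcal/mol, and the lower value belongs to the nitro member. On paper, the nitro member's reaction forwards and the methoxycarbonyl member's backwards add up to an exchange, whose energy is the nitro member's reaction energy less the methoxycarbonyl member's. Between B3LYP-D3(BJ)/def2-SVP and B3LYP-D3(BJ)/def2-TZVP the shifts in reaction energy are +7.5 kcal/mol for the methoxycarbonyl member, +7.7 kcal/mol for the nitro member; with its sign, the difference is -5.0 kcal/mol before and -4.8 kcal/mol after the change, 0.2 kcal/mol apart. Within the class (3,580 counted pairs from 3,825 reactions), one reaction energy shifts by 7.7 kcal/mol and a pair's difference by 0.4 kcal/mol (median sizes); in eight pairs out of ten the difference changes by 0.9 kcal/mol at most; a lower member is named at B3LYP-D3(BJ)/def2-SVP in 2,304 pairs; at B3LYP-D3(BJ)/def2-TZVP that member stays lower in 2,049, gives way in 27, and the call is too close in 228; this pair is part of that count. For one more pair from the class, the difference at B3LYP-D3(BJ)/def2-SVP is kept as the estimate at B3LYP-D3(BJ)/def2-TZVP, with 0.9 kcal/mol either way covering eight cases out of ten; the ranking is kept in 2,049 of 2,304 ranked pairs; single reaction energies are shifted at least twice as much, 7.7 kcal/mol against 0.4 kcal/mol in the median; the accuracy of either level is not what these counts test. Carried over unchanged, this pair's difference would be off by 0.2 kcal/mol, within the 0.9 kcal/mol allowed; and the nitro member keeps the lower reaction energy from B3LYP-D3(BJ)/def2-SVP to B3LYP-D3(BJ)/def2-TZVP.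

How often such an estimate holds was counted on some computed cases of the class; for further cases it may hold less often.

B3LYP-D3(BJ)/def2-TZVP puts the reaction energies too high: on the same geometries ωB97M-V/def2-TZVP gives -45.5 kcal/mol for the methoxycarbonyl member and -50.2 kcal/mol for the nitro member.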